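`[NH2:3][CH2:2][CH2:1][CH:4]=[CH2:7]`

Which bonds between C7, H3, N3, C2 and C1 have to be made and broken in `[NH2:3][CH2:2][CH2:1][CH:4]=[CH2:7]>>[NH:3]=[CH2:2].[CH3:7][CH:4]=[CH2:1]`? In this step a carbon-hydrogen bond forms, a carbon-carbon bond breaks, a hydrogen-nitrogen bond breaks, a carbon-carbon single bond becomes a double bond, a carbon-nitrogen single bond becomes a double bond and a carbon-carbon double bond becomes a single bond; the steps of its class, steps that start from one molecule, taken from two public data sets and computed anew, all share this pattern of bonds between the same elements. For the class it counts which bonds change and which of them share an atom, nothing else in the molecule; no member has more than 10 non-hydrogen atoms.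

What does the starting molecule hold at these atoms? The reactant `[CH2:7]=[CH:4][CH2:1][CH2:2][NH2:3]` is one open chain of four carbons, with an amine at one end and a terminal alkene at the other. N3 bears two hydrogens, H3 among them, and is bonded to the methylene carbon C2. C2 is bonded to the methylene carbon C1, C1 to the alkene carbon C4, and C4 carries the double bond to the terminal methylene carbon C7. Every atom of this chain is a reacting atom, and only hydrogens sit on the carbons.

Where do the labelled bonds change? C7-H3 forms and N3-H3 breaks. C2-C1 breaks, and the chain parts there. C2-N3 rises to a double bond, C4-C1 rises to a double bond, and C7-C4 drops to a single bond. At the saddle point the reacting atoms form a ring of six atoms, with H3 between N3 and C7.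

What comes out? Two molecules form: the imine `[CH2:2]=[NH:3]`, with N3 bearing one hydrogen, and propene `[CH2:1]=[CH:4][CH3:7]`, with C7 now a methyl carbon.

In this class one molecule passes through the saddle point; level, geometries and harmonic frequencies: B3LYP-D3(BJ)/def2-SVP, gas phase; both barriers count from the minimum at the reactant end of the path. No vibration is ever at rest; what all of them keep at absolute zero is the zero-point energy, and its change enters the barrier. -4.6 kcal/mol: that is the correction of this step, whose barrier is 46.3 kcal/mol in electronic energy and 41.7 kcal/mol with zero-point energy. 44 steps counted for the class: a median correction of -4.6 kcal/mol, four in five between -5.4 kcal/mol and -3.5 kcal/mol; this step's correction lies inside that range. With only the electronic barrier of a further step in hand: take off 4.6 kcal/mol, keep 1.1 kcal/mol as margin; at least four of five counted steps lay inside. For this step the median correction gives 41.7 kcal/mol, the computed barrier 41.7 kcal/mol: a gap of 0.0 kcal/mol, inside the margin. This step's electronic barrier is better taken from ωB97M-V/def2-TZVP, which on the same geometries gives 53.9 kcal/mol.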